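`FC(F)(F)c1cccc([C:5]#[N+:6][O-:8])c1.FC(F)(F)[C:2]#[CH:1]`

The reacting carbon C5 stands directly on a benzene ring, and that ring carries a trifluoromethyl group in the meta position. From C5 the chain runs on to N6 and O8, with a formal positive charge on N6 and a formal negative charge on O8. The two reacting carbons of the partner differ: C2 carries a second trifluoromethyl group, while C1 carries a hydrogen.

The step as drawn is `FC(F)(F)c1cccc([C:5]#[N+:6][O-:8])c1.FC(F)(F)[C:2]#[CH:1]>>FC(F)(F)c1cccc(-[c:5]2[n:6][o:8][c:2](C(F)(F)F)[cH:1]2)c1`. The step drawn here, read from left to right, is a 1,3-dipolar cycloaddition of a nitrile oxide to an alkyne. Two bonds form, C5-C1 and O8-C2, so a new ring closes through C5, N6, O8, C2 and C1. That ring of the product holds five atoms. In the product, the trifluoromethyl group of the alkyne stands on the ring carbon bonded to O8, and the aryl group stands on the ring carbon bonded to N6.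

At the saddle point of this step the reacting atoms form a ring of five atoms. The saddle point and the minima on both sides were optimised at B3LYP-D3(BJ)/def2-SVP, in the gas phase; each other level in this discussion is a single point on those structures. How high is the barrier at the level of the geometry? What does a change of basis set do to that number, and what does a change of functional do? And what energy of reaction belongs to each level?

Unless something else is named, barriers are counted from the separated molecules and given in electronic energy, in the gas phase, at B3LYP-D3(BJ)/def2-SVP. The first single point changes the basis set alone. From B3LYP-D3(BJ)/def2-SVP to B3LYP-D3(BJ)/def2-TZVP//B3LYP-D3(BJ)/def2-SVP the barrier, counted from the separated molecules, rises by 2.6 kcal/mol; both barriers are in electronic energy in the gas phase. The second changes both functional and basis set. From B3LYP-D3(BJ)/def2-SVP to M06-2X/def2-TZVP//B3LYP-D3(BJ)/def2-SVP the barrier, counted from the separated molecules, rises by 6.7 kcal/mol; both barriers are in electronic energy in the gas phase. The third keeps the basis set of the geometry's own level and changes the functional. From B3LYP-D3(BJ)/def2-SVP to PBE0-D3(BJ)/def2-SVP//B3LYP-D3(BJ)/def2-SVP the barrier, counted from the separated molecules, moves by 0.0 kcal/mol: the two values count as about the same; both barriers are in electronic energy in the gas phase.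

Now the barriers themselves, level by level. The calculation places the saddle point of this cycloaddition at a barrier of 9.1 kcal/mol at B3LYP-D3(BJ)/def2-SVP in the gas phase, in electronic energy, above the separated molecules. The first single point comes to a barrier of 11.7 kcal/mol at B3LYP-D3(BJ)/def2-TZVP//B3LYP-D3(BJ)/def2-SVP in the gas phase, in electronic energy, above the separated molecules. For the second, the computed value is a barrier of 15.8 kcal/mol at M06-2X/def2-TZVP//B3LYP-D3(BJ)/def2-SVP in the gas phase, in electronic energy, above the separated molecules. The third single point yields a barrier of 9.1 kcal/mol at PBE0-D3(BJ)/def2-SVP//B3LYP-D3(BJ)/def2-SVP in the gas phase, in electronic energy, above the separated molecules.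

The other end of the path remains, where the new ring stands complete. At the level of the geometry, the step has a -83.8 kcal/mol reaction energy at B3LYP-D3(BJ)/def2-SVP in the gas phase, in electronic energy, between the separate, relaxed molecules of the two sides. The first single point gives a -77.5 kcal/mol reaction energy at B3LYP-D3(BJ)/def2-TZVP//B3LYP-D3(BJ)/def2-SVP in the gas phase, in electronic energy, between the separate, relaxed molecules of the two sides. With the second comes a -82.8 kcal/mol reaction energy at M06-2X/def2-TZVP//B3LYP-D3(BJ)/def2-SVP in the gas phase, in electronic energy, between the separate, relaxed molecules of the two sides. The third single point ends at a -91.7 kcal/mol reaction energy at PBE0-D3(BJ)/def2-SVP//B3LYP-D3(BJ)/def2-SVP in the gas phase, in electronic energy, between the separate, relaxed molecules of the two sides.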